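Let us put two drawings on the board: `Cn1cc([NH2:11])[cH:5]c1>>CN1C=[C:5]=C([NH3+:11])[CH-]1` is the first reaction, and `C[c:3]1[c:4](N)[cH:9][nH][c:8]1O>>C[C:3]1=[C:4](N)[CH:9]2N[C:8]12O` is the second reaction. We begin with the bonds of the first reaction. N11-H5 forms there and C5-H5 breaks, both in the same step. One hydrogen, H5, leaves a ring carbon and arrives on the nitrogen of an amino group. Now the bonds of the second reaction. C8-C9 forms there, and the drawing has no bond that breaks. Alongside that new bond, C8-C3 drops to a single bond, C4-C9 drops to a single bond, and C4-C3 rises to a double bond. Every hydrogen of this molecule stays on the atom that carried it at the start.

With the bonds named, we can look at the molecules themselves. The reactant of the first reaction is a pyrrole: a five-membered ring of four carbons and one nitrogen, with a methyl group on the ring nitrogen and an amino group on a ring carbon. N11 is the nitrogen of that amino group, and C5 is the ring carbon right beside the carbon that bears it. Three of the four ring carbons carry a hydrogen, and C5 is one of them. C5, the amino-bearing carbon and N11 stand in a chain of three atoms, and H5 goes from one end of that chain to the other. The product keeps the five-membered ring and the methyl group, but it is a pyrrole no more. C5 has lost its hydrogen and now has a double bond on each side, one to each of its ring neighbours. N11 bears three hydrogens and a formal positive charge: we now have an ammonium group. The ring carbon between the ammonium carbon and the ring nitrogen bears a formal negative charge. At the end, then, we have two things that were absent at the start: a pair of opposite formal charges in one neutral molecule, and two adjacent double bonds at a single ring atom. Let us also count bonds to hydrogen. The reactant has three on the methyl group, three on ring carbons and two on the amino group, eight in all. The product has three on the methyl group, two on ring carbons and three on the ammonium group, again eight.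

The reactant of the second reaction is a pyrrole too, and here the ring nitrogen keeps its own hydrogen. Going round the ring from that nitrogen, C8 carries a hydroxy group, C3 a methyl group, C4 an amino group and C9 a hydrogen, and C9 is bonded back to the nitrogen. C8 and C9 are the two carbons attached to the ring nitrogen, and the new bond C8-C9 joins these two neighbours across the ring. The product has two rings where the reactant had one. The nitrogen now stands in a three-membered ring with two carbons, the four carbons of the old ring make up a four-membered ring, and the two rings share one edge. C8 ends with four single bonds, to C3, to C9, to the ring nitrogen and to the hydroxy oxygen. C9 ends with four single bonds as well, one of them to its hydrogen. C4-C3 is the one double bond in the product, and its two carbons bear the methyl group and the amino group. Neither side of this arrow has a formal charge. The count of bonds to hydrogen runs three on the methyl group, two on the amino group, and one each on C9, the ring nitrogen and the hydroxy oxygen: eight, and the product has those same eight.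

Now the two side by side. Both reactants are pyrroles with an amino group and a methyl group; in the first reaction the methyl group stands on the ring nitrogen, in the second on a ring carbon. A hydroxy group appears in the second reaction alone. The first reaction moves one atom from one place to another and keeps its one ring, while the second reaction moves no hydrogen and builds a new ring. The second reaction ends uncharged, and the first reaction ends with two opposite formal charges. Read off both arrows, in the first reaction a hydrogen is among the atoms whose bonds form or break, in the second reaction none is; both start from one molecule and end as one; the two are paired because their electronic barriers lie within 5.0 kcal/mol, their heavy atoms within three, they share no molecule and are not of one class.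

The calculation takes each drawing as one step from the left of its arrow to the right. All barriers here stand at ωB97M-V/def2-TZVP on geometries from B3LYP-D3(BJ)/def2-SVP in the gas phase; each barrier is counted from the minimum at the reactant end of the path. Zero-point and thermal terms come from a frequency calculation at B3LYP-D3(BJ)/def2-SVP, at 298.15 K. We take the hydrogen shift on the pyrrole ring, then the closure to the two-ring product. The barrier of the first reaction, kind by kind, in kcal/mol: 81.7 (electronic energy), 78.8 (with zero-point energy), 78.5 (enthalpy), 79.2 (free energy, harmonic, 1 atm), 79.0 (free energy, low modes after Grimme, 1 M). For the second reaction, in kcal/mol: 81.7 in electronic energy, 79.9 with zero-point energy, 79.5 as an enthalpy, 80.1 as a free energy (harmonic, 1 atm), 80.2 as a free energy (low modes after Grimme, 1 M).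

Look again at the left of each arrow, where one molecule stands alone. From 1 atm to 1 M neither free-energy barrier moves: in each reaction one species becomes one saddle point. Apart from the standard state, the last step moves the first reaction's barrier by -0.2 and the second's by +0.1 kcal/mol: the low modes' treatment after Grimme. In electronic energy the two barriers lie within 1.0 kcal/mol of each other; in free energy (low modes after Grimme, 1 M) the second reaction's is the higher by 1.2 kcal/mol. Step by step, the first reaction's barrier less the second's changes by -1.1 with zero-point energy, by +0.1 on the way to enthalpy, by +0.1 on the way to free energy and by -0.3 kcal/mol in the last step: together -1.2 kcal/mol, from 0.0 kcal/mol in electronic energy to -1.2 kcal/mol in free energy (low modes after Grimme, 1 M); a plus raises the first reaction's barrier against the second's. The largest of the four parts is that of zero-point energy; among pairs of this kind (a hydrogen at the changing bonds in one reaction alone; both from one molecule to one) drawn as this one is, computed alike, in which one step leads at all, it is that step in 74 of every 100. Zero-point energy shifts the first reaction's barrier by -2.9 and the second reaction's by -1.8 kcal/mol; 1.1 kcal/mol lies between the two steps, and the lower one is the first reaction's.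

C5-H5 sits on the pyrrole ring, at the carbon right beside the carbon that bears the amino group. Bond by bond, the first reaction has eight modes above 2,500 cm-1 in the reactant and seven at the saddle point; the second has eight and eight; in both the first count equals the number of bonds to hydrogen atoms; C5-H5, the one bond to hydrogen that breaks in the first reaction, stands beside one such mode that is missing at its saddle point; the second reaction has no bond to hydrogen that breaks and keeps every such mode. Sorted into stretches of the bonds to hydrogen we counted on the board and everything else, the first reaction's zero-point step has -5.1 from the modes above 2,500 cm-1 and +2.2 kcal/mol from all other modes together, the second's -0.6 and -1.2 kcal/mol: the part of the modes above 2,500 cm-1 is the lower in the first reaction, by 4.5 kcal/mol. Back on the board with our shift of one hydrogen and our closure of one ring, in this pair, as in 79 of 100 of its kind, the lower zero-point step is that of the reaction with a hydrogen among the atoms whose bonds form or break; here every pair of the kind is counted, whichever step leads, and only the two zero-point steps are compared. Stretches of bonds to hydrogen make up the modes above 2,500 cm-1; the first reaction's saddle point has one such stretch fewer than the reactant, that of the bond to hydrogen that breaks, and that stretch's zero-point energy comes off the barrier; all other modes together take back 3.4 kcal/mol of the 4.5 kcal/mol that the modes above 2,500 cm-1 put between the two zero-point steps.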